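Dear colleague, here is a note on a catalytic step, and I begin with the bonds that form and break. Here is the drawing. `O=S1(=O)C[C:3](=[O:4])c2ccccc2N1Cc1ccccc1.[RuH2:6]<-1<-2(<-[NH:5](CC[P]2(C)C)CC[P]1(C)C)<-[C-]#[O+]>>O=S1(=O)C[C@@H:3]([O-:4])c2ccccc2N1Cc1ccccc1.[RuH+:6]<-1<-2(<-[P](C)(C)CC[NH:5]2CC[P]1(C)C)<-[C-]#[O+]`. In the drawing C3-H6 forms, and Ru6-H6 breaks. Keep those atoms in view as we read the rest of the picture. What happens here is the shift of a hydride from a pincer complex of ruthenium to a carbonyl group, as far as the ion pair. Before we go on, a word on how to read the metal side. In the drawing an arrow marks a bond for which the ligand gives both electrons. Next comes the origin of everything quoted below. Both energies and geometries come from OrbMol v2, a neural network potential. Now look at what sits on the metal. The ligands of Ru6 at the start include carbon monoxide and an amine pincer with two dimethylphosphino arms. Ru6 also carries H6 and a second hydride, and H5 sits on N5, the amine nitrogen of the pincer. The other partner is a ketone, with C3 double-bonded to O4. C3 belongs to a six-membered ring that holds a sulfonyl group and a nitrogen carrying a benzyl group, and that ring is fused to a benzene ring. At the start the two drawn molecules lie together as a single complex.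

The drawing leaves some questions open. What can we say about the bond lengths before the step? How far has H6 travelled at the saddle point, and what is O4 doing with H5 there? Does H6 lose all contact with the metal after the step?

Take the first question. No bond lengths are given for the start and the end, as too few were checked. Then the middle of the path. At the transition state C3-H6 stands at 1.67 Å, and at the transition state Ru6-H6 reads 1.76 Å. At the transition state O4···H5 is 1.77 Å, while N5-H5 is 1.03 Å at the saddle point. At the transition state O4-C3 stands at 1.25 Å, and Ru6-N5 stands at 2.19 Å at the saddle. At the transition state the angle Ru6-H6-C3 comes to 147°, and at the transition state the angle N5-H5-O4 comes to 157°. After the step, C3 carries the former H6, O4 bears a negative charge and Ru6 bears a positive charge. The step ends at an ion pair, in which O4 is held by H5 on N5. The drawing omits it, but at the end H6 is still held by Ru6 as well.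

That leaves the energies. OrbMol v2 approximates ωB97M-V/def2-TZVPD, and a small network trained at this level on like steps corrected the electronic energies. The electronic energies contain no zero-point energy, while a hydrogen moves in this step. Barriers are counted from the starting form, as gas-phase electronic energy. The path passes over a saddle point 6.0 kcal/mol above the start. The start is one located arrangement of the partners, in one conformer, which need not be the lowest. End minus start is -0.6 kcal/mol, too little to call one the lower. Only this one step of the cycle was calculated.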